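A cyano group and an acetyl group sit on one carbon, and a phenyl ring with a trifluoromethyl group in the meta position sits on the neighbouring nitrogen, in the reaction `C[C:3]([C-:8](C#N)[N+:4](c1cccc(C(F)(F)F)c1)=[CH2:7])=[O:6]>>C[C:3]1=[C:8](C#N)[N:4](c2cccc(C(F)(F)F)c2)[CH2:7][O:6]1`.

The step drawn here, read from left to right, is a ring closure of an acyl azomethine ylide to a 4-oxazoline.

Where do the formal charges stand? N4 bears the positive charge and C8, bonded to it, the negative one. The cyano group is on C8, and the phenyl ring is on N4.

What closes the chain at each end? At one end is C7, a methylene end with two hydrogens, double-bonded to N4. At the other is O6, the carbonyl oxygen of the acetyl group. It is double-bonded to C3, which bears the methyl group and is joined to C8 by a single bond. The five atoms O6, C3, C8, N4 and C7 form an open chain in the reactant.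

Which bonds change as drawn? C7-O6 forms, joining the two ends of the chain. N4-C7 drops to a single bond. C3-O6 drops to a single bond. C8-C3 rises to a double bond.

What is new in the product? It has a five-membered ring with oxygen and nitrogen in it, and it carries no formal charges. C7 now stands between N4 and O6 as a ring methylene, and the ring double bond joins the methyl-bearing C3 to the cyano-bearing C8.

Gas phase, electronic energies, barriers from the reactant at its lowest located minimum; the geometries come from B3LYP-D3(BJ)/def2-SVP.

The barrier of this step: 5.6 kcal/mol at B3LYP-D3(BJ)/def2-SVP; 5.5 kcal/mol at B3LYP-D3(BJ)/def2-TZVP; the move, -0.1 kcal/mol.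

Computed alike, 55 steps of its class show a median move of -0.4 kcal/mol; eight of ten of those steps lie between -1.2 kcal/mol and +0.2 kcal/mol: this step lies inside that span.

A small median move, -0.4 kcal/mol: the allowance is what to mind; for a next step computed alike expect the barrier at B3LYP-D3(BJ)/def2-TZVP within 0.8 kcal/mol of its barrier at B3LYP-D3(BJ)/def2-SVP plus the class's median: the sum lay that near in eight of ten or more of the steps counted.

If nothing is added, this step's barrier at B3LYP-D3(BJ)/def2-SVP is 0.1 kcal/mol off the one at B3LYP-D3(BJ)/def2-TZVP; the sum comes to 5.2 kcal/mol with the median, 0.3 kcal/mol away: within the allowance; on this step the median added makes the miss larger, not smaller.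

None of the 55 steps counted is this step.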